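In the azide `Clc1cccc([N:2]=[N+:6]=[N-:4])c1`, N2 carries a benzene ring with a chlorine at the meta position, N6 is the central nitrogen with a formal positive charge, and N4 is the terminal nitrogen with a formal negative charge. In the alkyne `COC(=O)C[C:8]#[CH:3]`, C3 is the terminal carbon and bears a hydrogen, while C8 bears a methylene group, and that methylene group is joined to the carbonyl carbon of a methyl ester. The two alkyne carbons thus differ in what they carry, and so do the two outer nitrogens of the azide.

The step as drawn is `Clc1cccc([N:2]=[N+:6]=[N-:4])c1.COC(=O)C[C:8]#[CH:3]>>COC(=O)C[c:8]1[n:2](-c2cccc(Cl)c2)[n:6][n:4][cH:3]1`. As drawn, from left to right, this step is a 1,3-dipolar cycloaddition of an azide to an alkyne. Two bonds form, N2-C8 and N4-C3. The drawing pairs N2 with C8, which places the chlorinated ring and the methylene group on neighbouring ring atoms, and it pairs N4 with C3, which keeps its hydrogen. The product as drawn holds a five-membered ring of three nitrogens and two carbons. Between C8 and C3 the drawing shows a triple bond on the left and a ring bond on the right. The formal charges of the azide are absent from the product as drawn.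

What the drawing leaves open is the energy of the path and the place of the transition state on it. These belong to the calculation. Here the level is B3LYP-D3(BJ)/def2-SVP in the gas phase, energies are told in electronic energy and a barrier is measured from the complex of the two partners, save where something else is named. The bond orders are of Wiberg's kind, in the IAO basis.

Where do the atoms N2, C8, N4 and C3 stand on the way to the transition state? At 26% of the stretch of the path in which the bonds change, the electronic energy at B3LYP-D3(BJ)/def2-SVP in the gas phase is 19.4 kcal/mol above the complex of the two partners, with N2-C8 at 2.30 Å (bond order 0.21), N4-C3 at 2.13 Å (0.30).

Where does the transition state lie? The transition state lies at 29% of the stretch of the path in which the bonds change.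

How high is the barrier? The calculation gives a 19.7 kcal/mol barrier in electronic energy above the complex of the two partners at B3LYP-D3(BJ)/def2-SVP in the gas phase. Beside that figure stands a 24.4 kcal/mol barrier in electronic energy above the complex of the two partners at ωB97M-V/def2-TZVP//B3LYP-D3(BJ)/def2-SVP in the gas phase.

How far have the bond changes come at the transition state? Judged by how far the bond changes have come at the transition state, 23% on average (under 40% early, over 60% late), the transition state is early; the per cent of the stretch says where it lies on the way, which is another measure. The path has a single stage.

And where do N2-C8 and N4-C3 stand on the product side of the transition state? At 74% of the stretch of the path in which the bonds change, the electronic energy at B3LYP-D3(BJ)/def2-SVP in the gas phase is 18.6 kcal/mol below the complex of the two partners, with N2-C8 at 1.80 Å (bond order 0.83), N4-C3 at 1.52 Å (1.07). From the point at 74% of that stretch the energy has 44.4 kcal/mol yet to fall to the minimum at the product end of the path. The step as computed has a -63.0 kcal/mol reaction energy in electronic energy between the minima at the two ends of the path at B3LYP-D3(BJ)/def2-SVP in the gas phase.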